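`[Rh+2:3]<-1<-2<-3<-4([O:1]C(=[O:5])C)(<-[cH-]5[cH]4[cH]3[cH]1[cH]52)<-[n:4]1c(ncc(c1O)-c1n[nH]nn1)-c1c(OCC)ccc[cH:6]1`

Next to Rh3 sit the ring nitrogen N4 of a pyrimidine and, one carbon along that ring, a phenyl group whose ortho carbon C6 carries H6: `[Rh+2:3]<-1<-2<-3<-4([O:1]C(=[O:5])C)(<-[cH-]5[cH]4[cH]3[cH]1[cH]52)<-[n:4]1c(ncc(c1O)-c1n[nH]nn1)-c1c(OCC)ccc[cH:6]1>>[Rh+2:3]<-1<-2<-3<-4<-5(<-[O:1]=C([OH:5])C)([c:6]6c(-c7ncc(-c8nn[nH]n8)c(O)[n:4]75)c(OCC)ccc6)<-[cH]5[cH]4[cH]3[cH-]2[cH]15`. An arrow in the drawing shows a ligand atom that lends electrons to the metal, and arrows from neighbouring carbons stand for one side-on hold. In the starting complex Rh3 holds cyclopentadienyl and acetate. At the start C6 is within reach of Rh3, a contact that is not drawn. By the drawing, Rh3-C6 and H6-O5 form, and C6-H6 breaks. In kind, the step is a metalation of an aromatic carbon by rhodium, with the proton passed to a bound carboxylate. The pyrimidine also bears a hydroxyl beside N4 and a tetrazole, and the phenyl group has an ethoxy on its other ortho carbon. A neural network potential named OrbMol v2 supplied both energies and geometries. The complex holds a single positive charge, and no counterion was included.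

A forecaster was given the drawing, the type of step and a note on the start, and no number. It read the start as pre-organised, with N4 on the metal and C6 leaning in, so the cost of bringing the carbon-hydrogen bond to rhodium seemed largely paid, and only a compact shift of H6 to the free carbonyl oxygen O5 remained while O1 stayed on and turned from anionic donor into neutral carbonyl donor. A cationic rhodium looked electrophilic enough to acidify that bond, and the electron-poor tetrazolyl pyrimidine made N4 a weaker donor and kept the metal electrophilic, so it expected a low barrier. It allowed a little extra for the hydroxyl beside N4, which crowded the pocket and perhaps held a hydrogen bond to acetate in the start, and for the ethoxy group, which resisted the planarity the new metallacycle wanted. It judged that the strong rhodium-aryl bond and the new oxygen-hydrogen bond roughly offset the lost carbon-hydrogen bond and the weaker hold of the acid on the metal, and so it expected a nearly thermoneutral step. It pictured a saddle fairly late in proton transfer, with the metal-carbon bond nearly formed and the carbon-hydrogen bond well stretched.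

OrbMol v2 was fitted to ωB97M-V/def2-TZVPD; a small network taught at this level on similar steps corrected the electronic energies. Zero-point energy is left out of the electronic energies, and a hydrogen moves in this step. Energies are gas-phase electronic energy, measured from the starting minimum. The calculation returns a saddle point 6.4 kcal/mol above the start. The barrier is that of one initial conformer. The barrier counts from the form with one free carboxylate arm, not from the chelate. The guess of 9.0 kcal/mol for the barrier came out 2.6 kcal/mol too high. The end lies 15.2 kcal/mol below the start. The same saddle costs 21.6 kcal/mol for the reverse step. On the end minus the start the forecaster said 0.0 kcal/mol, which is 15.2 kcal/mol too high.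

Now the geometry. Rh3-C6 is 2.57 Å in the starting form, 2.21 Å at the top of the barrier and 2.02 Å in the final form. The guess for Rh3-C6 at the saddle, 2.17 Å, was 0.04 Å too short. At the top of the barrier Rh3-N4 is 2.09 Å; it is 2.08 Å in the starting form and 2.08 Å in the final form. Rh3-O1 goes from 2.03 Å in the starting form to 2.06 Å at the top of the barrier and to 2.14 Å in the final form. The angle N4-Rh3-C6 moves from 77° at the top of the barrier to 79° in the final form. At the top of the barrier the angle C6-H6-O5 comes to 163°. At the top of the barrier H6-O5 is 1.41 Å, in the final form 0.98 Å. In the starting form C6-H6 is 1.08 Å, at the top of the barrier 1.27 Å. The guess for C6-H6 at the saddle, 1.38 Å, came out 0.11 Å too long.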